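I read the groups off the drawing: `Clc1ccc([C:5]#[N+:8][S-:2])cc1.C[CH:3]=[CH2:6]>>C[C@@H:3]1[C:5](c2ccc(Cl)cc2)=[N:8][S:2][CH2:6]1`. C5 carries a chlorophenyl ring. N8 sits between C5 and S2, with a positive formal charge on N8 and a negative one on S2. In the other partner, C3 carries the methyl group and C6 is the methylene end. So C5-C3 forms and S2-C6 forms. C3-C6 drops to a single bond, and C5-N8 drops from a triple to a double bond. The product is a five-membered ring.

The step drawn here, read from left to right, is a 1,3-dipolar cycloaddition of a nitrile sulfide to an alkene.

The forecaster reasoned from these structures alone. It thought the dipole was high in energy, with a long, weak sulfur-nitrogen bond. It reasoned that such a dipole should react readily with a plain alkene. The forecaster expected the aryl ring on C5 to help slightly. Sulfur going to C6 was thought to cost a small amount against the other orientation. The forecaster expected a downhill step, with two pi bonds traded for two sigma bonds. It thought the sulfur-carbon bond would temper the energy release, and it reasoned that the weak sulfur-nitrogen link would compensate.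

Now I need a convention. Unless something else is named, an energy here is an electronic energy at ωB97M-V/def2-TZVP on geometries from B3LYP-D3(BJ)/def2-SVP in the gas phase, and a barrier is counted from the separated molecules.

I commit to the bare electronic climb. The calculation gives a 10.4 kcal/mol barrier in electronic energy above the separated molecules at ωB97M-V/def2-TZVP//B3LYP-D3(BJ)/def2-SVP in the gas phase. The blind forecast of 11.0 kcal/mol for the barrier in electronic energy above the separated molecules at ωB97M-V/def2-TZVP//B3LYP-D3(BJ)/def2-SVP in the gas phase was 0.6 kcal/mol too high, which counts as a hit.

Next comes zero-point energy. I write down an 11.5 kcal/mol barrier in electronic energy with zero-point energy above the separated molecules at ωB97M-V/def2-TZVP//B3LYP-D3(BJ)/def2-SVP in the gas phase.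

The enthalpy of activation is the heat content of the saddle point minus that of the starting molecules, thermal motion included. For this step I have a 10.9 kcal/mol barrier in enthalpy above the separated molecules at ωB97M-V/def2-TZVP//B3LYP-D3(BJ)/def2-SVP in the gas phase.

On to free energy. Here I get a 23.3 kcal/mol barrier in free energy (harmonic, 1 atm) above the separated molecules at ωB97M-V/def2-TZVP//B3LYP-D3(BJ)/def2-SVP in the gas phase. I treat the low modes next. That step gives a 23.8 kcal/mol barrier in free energy (low modes after Grimme, 1 atm) above the separated molecules at ωB97M-V/def2-TZVP//B3LYP-D3(BJ)/def2-SVP in the gas phase.

Then the standard state. The harmonic count gives a 21.4 kcal/mol barrier in free energy (harmonic, 1 M) above the separated molecules at ωB97M-V/def2-TZVP//B3LYP-D3(BJ)/def2-SVP in the gas phase. The Grimme count gives a 21.9 kcal/mol barrier in free energy (low modes after Grimme, 1 M) above the separated molecules at ωB97M-V/def2-TZVP//B3LYP-D3(BJ)/def2-SVP in the gas phase.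

Now the starting point. The two partners can settle into a complex, and that minimum is a zero of its own. From it I find a 15.9 kcal/mol barrier in electronic energy above the complex of the two partners at ωB97M-V/def2-TZVP//B3LYP-D3(BJ)/def2-SVP in the gas phase. In free energy I find an 18.7 kcal/mol barrier in free energy (harmonic, 1 atm) above the complex of the two partners at ωB97M-V/def2-TZVP//B3LYP-D3(BJ)/def2-SVP in the gas phase.

One more look at the gap between the two zeros. Counted from the complex of the two partners the barrier in electronic energy at B3LYP-D3(BJ)/def2-SVP in the gas phase is 7.2 kcal/mol higher than counted from the separated molecules. The depth of the complex is no sharp number here: in a double-zeta basis close partners borrow each other's basis functions, and that lowers both the complex and the transition state by a few kcal/mol against the separated molecules.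

Now where the step leads. The step has a -52.5 kcal/mol reaction energy in electronic energy between the separate, relaxed molecules of the two sides at ωB97M-V/def2-TZVP//B3LYP-D3(BJ)/def2-SVP in the gas phase. The blind forecast of -45.0 kcal/mol for the reaction energy in electronic energy between the separate, relaxed molecules of the two sides at ωB97M-V/def2-TZVP//B3LYP-D3(BJ)/def2-SVP in the gas phase was 7.5 kcal/mol too high. The path has a -47.0 kcal/mol reaction energy in electronic energy between the minima at the two ends of the path at ωB97M-V/def2-TZVP//B3LYP-D3(BJ)/def2-SVP in the gas phase. The same path shows a -37.2 kcal/mol reaction energy in electronic energy between the minima at the two ends of the path at B3LYP-D3(BJ)/def2-SVP in the gas phase.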